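Here is what we have on the board: `C[C:9](=O)[O:7]/[C:3](C)=[CH:4]\[C:1](c1ccccn1)=[O:2]>>C[C:9](=O)[O:2]/[C:1](c1ccccn1)=[CH:4]\[C:3](C)=[O:7]`. On the left an acetyl group sits on O7, with C9 as its carbonyl carbon. O7 is bonded to C3, which carries a methyl group and is double-bonded to C4. C4 is joined to C1, and C1 carries the ketone oxygen O2 and a pyridine ring, attached through the ring carbon next to its nitrogen. On the right the acetyl group sits on O2, C1 is double-bonded to C4, and C3 keeps its methyl group as a ketone carbon with O7. So O2-C9 forms and O7-C9 breaks. C3-O7 rises to a double bond and O2-C1 drops to a single bond; C1-C4 rises to a double bond and C4-C3 drops to a single bond. As drawn, from left to right, this step is a 1,5-shift of an acyl group between the two oxygens of an enol ester of a 1,3-dicarbonyl compound.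

What would we expect from these structures alone? The forecaster reasoned that the two ends were close relatives, so the transition state should sit midway along the path. It reasoned that C9 was an electrophilic carbonyl carbon and that O2 would approach it first. Tetrahedral character should build at C9 with O7-C9 still largely intact. O7-C9 would release only once the new bond was substantially made, and that would give a path in two recognisable stages. The forecaster expected the barrier to pay for partial loss of ester character and for distorting the chain into a ring, with no catalyst to help.

Now to the calculation. For the energies, energies are given in electronic energy at B3LYP-D3(BJ)/def2-SVP in the gas phase, unless something else is named, and a barrier is counted from the minimum at the reactant end of the path. For the bonds, charges are IAO charges and bond orders are Wiberg bond orders in the IAO basis. The atoms to watch on the climb are O2, C9 and O7: at 51% of the stretch of the path in which the bonds change the electronic energy at B3LYP-D3(BJ)/def2-SVP in the gas phase is 12.9 kcal/mol above the minimum at the reactant end of the path, with O2-C9 at 1.77 Å (bond order 0.43), O7-C9 at 1.71 Å (0.52). Where does the transition state lie? The transition state lies at 54% of the stretch of the path in which the bonds change. The blind forecast that the transition state would be central holds: judged by how far the bond changes have come, the transition state is central. The calculation puts the height of that saddle point at a 13.0 kcal/mol barrier in electronic energy above the minimum at the reactant end of the path at B3LYP-D3(BJ)/def2-SVP in the gas phase. Beside it we set a 14.9 kcal/mol barrier in electronic energy above the minimum at the reactant end of the path at ωB97M-V/def2-TZVP//B3LYP-D3(BJ)/def2-SVP in the gas phase. On the height of the climb, the blind forecast of 28.0 kcal/mol for the barrier in electronic energy above the minimum at the reactant end of the path at B3LYP-D3(BJ)/def2-SVP in the gas phase came out 15.0 kcal/mol too high.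

Do O2-C9 and O7-C9 change together or one after the other? The blind forecast that O2-C9 would change before O7-C9 along the path does not hold: along the path O7-C9 and O2-C9 change together. Bond by bond, O7-C9 reaches half of its change at 52% of the stretch of the path in which the bonds change, and O2-C9 reaches half of its change at 54% of that stretch. The blind forecast that the path would run in two stages does not hold: the path has a single stage.

Then we return to O2-C9 and O7-C9: at 99% of the stretch of the path in which the bonds change the electronic energy at B3LYP-D3(BJ)/def2-SVP in the gas phase is 3.3 kcal/mol above the minimum at the reactant end of the path, with O2-C9 at 1.42 Å (bond order 0.90), O7-C9 at 2.38 Å (0.06). At 99% of that stretch the path is not yet at its end: the energy there lies 2.6 kcal/mol above the minimum at the product end of the path. The calculation finds a reaction energy of 0.7 kcal/mol in electronic energy between the minima at the two ends of the path at B3LYP-D3(BJ)/def2-SVP in the gas phase.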